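Which bonds have to be made, and which broken, to get from the left side to the right side of `COc1ccc([C:2]#[N+:1][CH2-:4])cc1.FC(F)C[C:5]#[CH:3]>>COc1ccc([C:2]2=[N:1][CH2:4][CH:3]=[C:5]2CC(F)F)cc1`?

The step drawn here, read from left to right, is a 1,3-dipolar cycloaddition of a nitrile ylide to an alkyne.

Start with the new bonds, and you find two of them: C2-C5 forms and C4-C3 forms. Each joins a carbon of the ylide to a carbon of the alkyne. And what is broken? No pair of atoms bonded on the left comes apart on the right; what goes is bond multiplicity. C5-C3 is a triple bond in the alkyne and is drawn as a double bond in the product. The atoms C2 and N1 are triply bonded in the ylide and doubly bonded in the product.

What are the two molecules you start from? The ylide is a chain of C2, N1 and C4, with a formal positive charge on N1 and a formal negative charge on C4. C2 bears a phenyl ring with a methoxy group para to it, and C4 is a methylene end. The alkyne is terminal: C3 bears one hydrogen, and C5 bears a difluoroethyl chain, attached through its methylene carbon.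

And on the right? You have one neutral molecule, with a five-membered ring that holds one nitrogen atom, one carbon-nitrogen double bond and one carbon-carbon double bond. The aryl group on C2 and the difluoroethyl chain on C5 now stand on neighbouring ring atoms.

In this class two molecules become one; both reaction energies are differences between the separate, relaxed molecules of the two sides, product side less reactant side; energies, geometries and harmonic frequencies alike come from B3LYP-D3(BJ)/def2-SVP, gas phase.

This step's reaction energy: -91.8 kcal/mol in electronic energy, -86.2 kcal/mol with zero-point energy; the correction is +5.6 kcal/mol.

Zero-point energy is what vibrations hold even at absolute zero; two molecules end as one, so free motion has turned into further vibrations, and the product side holds more zero-point energy.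

Leaving the class aside and counting all 22,029 computed steps in which two molecules become one, none larger than 28 non-hydrogen atoms, the middle one of the corrections is +4.5 kcal/mol; four in five stay between +3.4 kcal/mol and +5.6 kcal/mol; for a similar step of a class not counted here: add 4.5 kcal/mol to its electronic reaction energy; margin 1.1 kcal/mol. That margin comes from the classes counted, most of them cycloadditions, and holds less often outside them.

For the 296 steps counted in this class alone the correction has a median of +5.7 kcal/mol and spans +5.4 kcal/mol to +6.4 kcal/mol in four cases of five; this step lies inside that range.

With the class known, add 5.7 kcal/mol to a further step's electronic reaction energy to get the one with zero-point energy, with a margin of 0.7 kcal/mol, that range's farthest reach from its median; both margins are on the correction between the two kinds of energy, neither on the level's own error.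

For this step the count of molecules alone leads to -87.3 kcal/mol, the calculation to -86.2 kcal/mol: a gap of 1.1 kcal/mol, inside the count's margin of 1.1 kcal/mol.

With the class known, -91.8 kcal/mol plus 5.7 kcal/mol comes to -86.1 kcal/mol, which leaves 0.1 kcal/mol to the computed -86.2 kcal/mol, inside the class's margin of 0.7 kcal/mol; of the two the class's rule lands nearer.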